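Which bonds have to be made and broken, and between which labelled atoms, in `FC(F)(F)[C:3]#[N+:2][O-:9].COC[C:8]#[N:6]>>COC[c:8]1[o:9][n:2][c:3](C(F)(F)F)[n:6]1`? The step drawn here, read from left to right, is a 1,3-dipolar cycloaddition of a nitrile oxide to a nitrile. Look at the left side first. You have `FC(F)(F)[C:3]#[N+:2][O-:9]`, the nitrile oxide: C3 carries a trifluoromethyl group and is triple-bonded to N2, N2 bears a positive formal charge, and O9, attached to N2, bears a negative one. Its partner is `COC[C:8]#[N:6]`, a nitrile: C8 carries a methoxymethyl group and is triple-bonded to N6. And the right side? That is `COC[c:8]1[o:9][n:2][c:3](C(F)(F)F)[n:6]1`, one neutral molecule with a five-membered ring of O9, N2, C3, N6 and C8. Two new bonds stand in that ring: C3-N6 joins the nitrile nitrogen to the carbon of the nitrile oxide, and O9-C8 joins the oxygen of the nitrile oxide to the nitrile carbon. Which bond is gone outright? None is. What you do see is a difference in how two bonds are drawn: C3-N2 and N6-C8, triple on the left, are double in the ring. The formal charges on N2 and O9 are gone as well.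

The energies are electronic, in the gas phase; both levels are run on one set of geometries, from B3LYP-D3(BJ)/def2-SVP; each reaction energy is taken between the separate, relaxed molecules of the two sides. This step's reaction energy is -58.3 kcal/mol at B3LYP-D3(BJ)/def2-SVP and -52.7 kcal/mol at B3LYP-D3(BJ)/def2-TZVP, a shift of +5.6 kcal/mol. In this class, with 66 steps counted, the same change of level shifts the reaction energy by +5.7 kcal/mol in the median, by +4.7 kcal/mol to +6.2 kcal/mol in eight of ten; this step is among those counted and lies inside that span. Given a further step of the class, its reaction energy at B3LYP-D3(BJ)/def2-SVP plus 5.7 kcal/mol stands for the one at B3LYP-D3(BJ)/def2-TZVP, usually to within 1.0 kcal/mol (how far the span above reaches from its median); such a margin covers the move from one level to the other and says nothing of the error left at the second. Worked on this step, -58.3 kcal/mol plus 5.7 kcal/mol makes -52.6 kcal/mol; the value computed at B3LYP-D3(BJ)/def2-TZVP is -52.7 kcal/mol; the difference, 0.1 kcal/mol, is inside the margin.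

How often such an estimate holds was counted on some computed cases of the class; for further cases it may hold less often.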